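`[Pd:2](<-[C:4]1N(C(C)C)C=CN1C(C)C)([C@@H:6]([CH2:1]c1cccc(c1C(=O)NC1CCN(C2CC2)CC1)Cl)C(OC)=O)[Br:5]`

The chlorinated benzene ring, its amide with the piperidine and cyclopropane rings, and the ester on C6 come through both sides of this step untouched. What does it cost to carry H1 over to the metal? Here is the step.

`[Pd:2](<-[C:4]1N(C(C)C)C=CN1C(C)C)([C@@H:6]([CH2:1]c1cccc(c1C(=O)NC1CCN(C2CC2)CC1)Cl)C(OC)=O)[Br:5]>>[PdH:2]<-1(<-[C:4]2N(C=CN2C(C)C)C(C)C)([Br:5])<-[CH:1](=[CH:6]1C(OC)=O)c1cccc(c1C(=O)NC1CCN(C2CC2)CC1)Cl`

The change drawn is a beta-hydride elimination at palladium. An arrow shows a ligand atom that lends electrons to the metal, and arrows from neighbouring carbons stand together for one side-on hold. Both geometries and energies were computed with OrbMol v2, which is a neural network potential. In the drawing Pd2-H1 forms while C1-H1 breaks; C1 joins Pd2 as part of the bound alkene. Now read what sits on the metal. At the start Pd2 carries a diisopropyl imidazolylidene carbene and bromide. It is not drawn, but at the start H1 and C1 are already held by Pd2, an agostic contact. At the start C6 stands across Pd2 from C4, at the end the former H1 from Br5; rearranged forms were left out. At the end the two groups on the bound alkene stand on opposite sides of the double bond.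

A forecaster who saw the drawing, the type of step and a note on the start, and no number, reasoned that no ligand had to leave, as the open site was already filled by the bond that was going to break, and that much of the cost of bringing H1 to the metal had been paid in the starting minimum. It judged that the strongly donating carbene opposite C6 weakened the palladium-alkyl bond, and that bromide opposite the incoming hydrogen left that site hungry for electrons and ready to form a strong bond to palladium. It added that C1 was benzylic and that the new double bond shared electrons with both the aryl ring and the ester, which weakened C1-H1 and steadied the growing alkene. Against this it set the crowding that the ortho-substituted ring, the ester and the isopropyl arms brought to the four-centre arrangement, along with an electron-poor ester carbon that made the hydride shift a little less favourable. It settled on a modest barrier. At the saddle point it pictured the hydrogen nearly transferred, with Pd2-H1 just above its final value and C1-H1 stretched about halfway to broken, the late-looking geometry it took as usual for palladium.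

OrbMol v2 imitates ωB97M-V/def2-TZVPD, and a small network trained at that level on like steps corrected its electronic energies. The electronic energies include no zero-point energy, while a hydrogen moves in this step. Numbers mean gas-phase electronic energy, measured from the starting form, unless said otherwise. The calculation answers your question with a 4.0 kcal/mol barrier in electronic energy. A single starting conformer underlies the barrier. On the barrier in electronic energy the forecaster offered 5.0 kcal/mol, which is 1.0 kcal/mol too high. The second count gives an activation barrier of 1.8 kcal/mol in free energy (298 K, one atmosphere, Grimme's treatment of low modes). Thermal terms stem from the uncorrected potential. End minus start is 0.9 kcal/mol in electronic energy, too little to call one the lower. In free energy at 298 K, end minus start is -0.9 kcal/mol.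

Now follow the atoms, starting with the carbons that become the alkene. In the reactant form Pd2-C1 is 2.36 Å, at the transition state 2.23 Å. Pd2-C6 is 2.04 Å in the reactant form, 2.14 Å at the saddle and 2.24 Å in the product form. C6-C1 goes from 1.49 Å through 1.41 Å in the transition structure to 1.37 Å. The ligands that stay on the metal adjust as well. Pd2-C4 goes from 2.09 Å through 2.04 Å in the transition state to 2.00 Å. At the transition state Pd2-Br5 stands at 2.51 Å; it is 2.45 Å in the reactant form and 2.56 Å in the product form. At the saddle point the angle C4-Pd2-H1 is 87°, in the product form 78°. Last comes the hydrogen itself, where the forecast pictured its saddle point. C1-H1 runs from 1.17 Å in the reactant form to 1.67 Å at the transition state. For C1-H1 at the saddle the forecast was 1.55 Å, 0.12 Å too short. Pd2-H1 goes from 1.55 Å in the transition state to 1.53 Å in the product form. On Pd2-H1 at the transition state the forecaster named 1.59 Å, which is 0.04 Å too long.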